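`COC(=O)[N-:4][N+:7](C)=[CH2:9].Fc1ccccc1[C:2]#[CH:5]`

Two bonds form, C9-C2 and N4-C5, in this step: `COC(=O)[N-:4][N+:7](C)=[CH2:9].Fc1ccccc1[C:2]#[CH:5]>>COC(=O)[N:4]1[N:7](C)[CH2:9][C:2](c2ccccc2F)=[CH:5]1`. C9-N7 drops to a single bond, and C2-C5, triple in the drawing on the left, is double in the drawing on the right. On the left-hand partner, N4 carries the ester group and the formal negative charge, while N7 carries a methyl group and the formal positive charge, and C9 is a methylene end. On the other partner, C2 bears the aromatic ring with its fluorine, and C5 is the alkyne end with a hydrogen on it. The two partners end up as one five-membered ring holding two neighbouring nitrogens.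

The step drawn here, read from left to right, is a 1,3-dipolar cycloaddition of an azomethine imine to an alkyne.

A single saddle point lies between these two sides, yet what number belongs to the words "the barrier"? How far does that number move with the kind of energy? And how far does it move when the structures stay put and the method for the energy changes?

For a start, energies are given in electronic energy at ωB97M-V/def2-TZVP//B3LYP-D3(BJ)/def2-SVP in the gas phase and a barrier is counted from the separated molecules, unless something else is named. On that footing the calculation finds a 7.6 kcal/mol barrier in electronic energy above the separated molecules at ωB97M-V/def2-TZVP//B3LYP-D3(BJ)/def2-SVP in the gas phase.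

Now for the corrections a practical chemist meets one by one. With the zero-point term included, the saddle point carries an 8.5 kcal/mol barrier in electronic energy with zero-point energy above the separated molecules at ωB97M-V/def2-TZVP//B3LYP-D3(BJ)/def2-SVP in the gas phase. Enthalpy brings an 8.3 kcal/mol barrier in enthalpy above the separated molecules at ωB97M-V/def2-TZVP//B3LYP-D3(BJ)/def2-SVP in the gas phase. Then comes free energy, with a 21.3 kcal/mol barrier in free energy (harmonic, 1 atm) above the separated molecules at ωB97M-V/def2-TZVP//B3LYP-D3(BJ)/def2-SVP in the gas phase. Seen as a shift, the barrier, counted from the separated molecules, rises by 13.7 kcal/mol when free energy (harmonic, 1 atm) takes the place of electronic energy at B3LYP-D3(BJ)/def2-SVP in the gas phase. A separate treatment of the low modes gives a 22.5 kcal/mol barrier in free energy (low modes after Grimme, 1 atm) above the separated molecules at ωB97M-V/def2-TZVP//B3LYP-D3(BJ)/def2-SVP in the gas phase.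

The standard state of a dissolved species is the reference concentration at which its free energy is quoted, just as a gas has a reference pressure. On the concentration footing, the harmonic route brings a 19.4 kcal/mol barrier in free energy (harmonic, 1 M) above the separated molecules at ωB97M-V/def2-TZVP//B3LYP-D3(BJ)/def2-SVP in the gas phase. The route with treated low modes brings a 20.6 kcal/mol barrier in free energy (low modes after Grimme, 1 M) above the separated molecules at ωB97M-V/def2-TZVP//B3LYP-D3(BJ)/def2-SVP in the gas phase.

Next, hold the structures fixed and swap the method. One set of structures, the saddle point and the minima on both sides as optimised at B3LYP-D3(BJ)/def2-SVP, gives a barrier in electronic energy above the separated molecules in the gas phase of 3.7 kcal/mol at B3LYP-D3(BJ)/def2-SVP, 12.1 kcal/mol at B3LYP/6-31G(d), 6.9 kcal/mol at M06-2X/6-311+G(d,p), 2.5 kcal/mol at PBE0-D3(BJ)/def2-SVP and 7.6 kcal/mol at ωB97M-V/def2-TZVP. Taking the level that made the geometries as the reference, in electronic energy in the gas phase, the change from B3LYP-D3(BJ)/def2-SVP to B3LYP/6-31G(d)//B3LYP-D3(BJ)/def2-SVP raises the barrier, counted from the separated molecules, by 8.4 kcal/mol. For the second swap, in electronic energy in the gas phase, the change from B3LYP-D3(BJ)/def2-SVP to M06-2X/6-311+G(d,p)//B3LYP-D3(BJ)/def2-SVP raises the barrier, counted from the separated molecules, by 3.2 kcal/mol. For the third, in electronic energy in the gas phase, the change from B3LYP-D3(BJ)/def2-SVP to PBE0-D3(BJ)/def2-SVP//B3LYP-D3(BJ)/def2-SVP lowers the barrier, counted from the separated molecules, by 1.2 kcal/mol.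

Where does the step lead? The ring closure has a -56.2 kcal/mol reaction energy in electronic energy between the minima at the two ends of the path at ωB97M-V/def2-TZVP//B3LYP-D3(BJ)/def2-SVP in the gas phase. The geometry's own level gives a -56.8 kcal/mol reaction energy in electronic energy between the minima at the two ends of the path at B3LYP-D3(BJ)/def2-SVP in the gas phase.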